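`[F:8][C:2][F:7].CC(C)(Br)[C:3]#[CH:4]`

Two fluorines, F7 and F8, sit on C2; a hydrogen sits on C4; and C3 carries a carbon with a bromine and two methyl groups: `[F:8][C:2][F:7].CC(C)(Br)[C:3]#[CH:4]>>CC(C)(Br)[C:3]1=[CH:4][C@:2]1([F:8])[F:7]`. The step drawn here, read from left to right, is an addition of a singlet carbene to an alkyne (a cyclopropene forms). The left side has two molecules. The carbene `[F:8][C:2][F:7]` is a lone carbon whose only bonds are those to the two fluorines. The alkyne `[CH:4]#[C:3]C(C)(C)Br` has its triple bond at the end of the chain, between C3 and C4, with the bromine on the neighbouring carbon and on neither alkyne carbon. The right side has one molecule, `CC(C)(Br)[C:3]1=[CH:4][C:2]1([F:8])[F:7]`, with a ring of three carbons: C2, C3 and C4. Two bonds are new, C2-C4 and C2-C3, and each runs from the carbene carbon to an alkyne carbon. No drawn bond is gone. C3-C4, a triple bond on the left, is a double bond in the ring, and C2 is the one ring carbon outside that double bond. By reaction energy is meant the difference between the separate, relaxed molecules of the two sides; the comparison is of electronic energies in the gas phase; only the level of the energy changes: the geometries are those of B3LYP-D3(BJ)/def2-SVP. For this step the calculation gives a reaction energy of -57.8 kcal/mol at B3LYP-D3(BJ)/def2-SVP and of -51.7 kcal/mol at ωB97M-V/def2-TZVP: a shift of +6.1 kcal/mol. Among the 239 steps counted for this class, the median shift is +6.1 kcal/mol, with eight of ten between +5.0 kcal/mol and +7.3 kcal/mol; this step, one of those counted, lies inside that span. Given a further step of the class, add 6.1 kcal/mol to its reaction energy at B3LYP-D3(BJ)/def2-SVP to estimate the one at ωB97M-V/def2-TZVP; the margin is 1.2 kcal/mol, as far as that span reaches from the median; the margin is on the shift between the two levels alone, not on how accurate either level is. Worked on this step, -57.8 kcal/mol plus 6.1 kcal/mol makes -51.7 kcal/mol: the value at ωB97M-V/def2-TZVP, to the tenth.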